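`COC(=O)c1ccc(-[n:6]2[n:8][n:2][c:1](C)[n:3]2)cc1`

In the five-membered ring of the reactant, N6 bears a benzene ring that carries a methyl ester group para to N6, and C1 bears a methyl group. N6 is bonded to N8 and N3, C1 to N2 and N3, and N8 to N2, so N3 sits between the two substituted ring atoms. The step as drawn is `COC(=O)c1ccc(-[n:6]2[n:8][n:2][c:1](C)[n:3]2)cc1>>COC(=O)c1ccc([N-:6][N+:3]#[C:1]C)cc1.[N:8]#[N:2]`. As drawn, from left to right, this step is a loss of dinitrogen from a 2,5-disubstituted tetrazole to a nitrile imine. Two ring bonds break, C1-N2 and N6-N8. N8 and N2 leave as dinitrogen, and N6, N3 and C1 remain as an open three-atom chain, with the negative charge drawn on N6 and the positive charge on N3.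

The forecaster reasoned that the ester on the aryl ring would draw electron density toward N6, so that N6-N8 should loosen early. The forecaster argued that a nitrogen-nitrogen single bond should be weaker than the carbon-nitrogen bond. The methyl group on C1 was expected to do little to help C1-N2 stretch. The forecaster concluded that N6-N8 would change before C1-N2. The forecaster pictured no intermediate: dinitrogen would depart in one sweep once both bonds had loosened. Dinitrogen should gain its strong triple bond only when both bonds were largely gone. The forecaster concluded that the transition state would be central. The forecaster assumed that tetrazoles of this substitution pattern would lose dinitrogen only on strong heating, and it based its figure for the electronic barrier on that.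

Now to the path. What follows is electronic energy at B3LYP-D3(BJ)/def2-SVP in the gas phase wherever nothing else is named, with each barrier counted from the minimum at the reactant end of the path. Bond orders are Wiberg bond orders in the IAO basis. The two ring bonds to watch are C1-N2 and N6-N8. At 27% of the stretch of the path in which the bonds change the electronic energy at B3LYP-D3(BJ)/def2-SVP in the gas phase is 26.9 kcal/mol above the minimum at the reactant end of the path, with C1-N2 at 1.40 Å (bond order 1.13), N6-N8 at 1.84 Å (0.70). Do the two ring bonds change together or one after the other? The blind forecast that N6-N8 would change before C1-N2 along the path holds: along the path C1-N2 lags behind N6-N8. On each bond separately, N6-N8 is half changed at 32% of the stretch of the path in which the bonds change, while C1-N2 is half changed at 55% of that stretch.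

Where does the transition state lie? The transition state lies at 60% of that stretch. The blind forecast that the transition state would be central does not hold: judged by how far the bond changes have come at the transition state, 68% on average (under 40% early, over 60% late), the transition state is late; the per cent of the stretch says where it lies on the way, which is another measure. As to the shape of the profile, the blind forecast that the path would run in one stage holds: the path runs in one stage.

How high is the saddle point? The calculation gives a barrier of 45.5 kcal/mol in electronic energy above the minimum at the reactant end of the path at ωB97M-V/def2-TZVP//B3LYP-D3(BJ)/def2-SVP in the gas phase. For the path itself it gives a barrier of 37.8 kcal/mol in electronic energy above the minimum at the reactant end of the path at B3LYP-D3(BJ)/def2-SVP in the gas phase. The blind forecast of 40.0 kcal/mol for the barrier in electronic energy above the minimum at the reactant end of the path at B3LYP-D3(BJ)/def2-SVP in the gas phase came out 2.2 kcal/mol too high.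

On the descent, C1-N2 and N6-N8 remain the bonds to read. At 97% of the stretch of the path in which the bonds change the electronic energy at B3LYP-D3(BJ)/def2-SVP in the gas phase is 25.6 kcal/mol above the minimum at the reactant end of the path, with C1-N2 at 2.40 Å (bond order 0.07), N6-N8 at 2.47 Å (0.07). The point at 97% of that stretch is not the path's end: its energy stands 8.9 kcal/mol above the minimum at the product end of the path. The step comes with a 16.7 kcal/mol reaction energy in electronic energy between the minima at the two ends of the path at B3LYP-D3(BJ)/def2-SVP in the gas phase.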